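I look at `C[n:4]1[nH][cH:6][cH:7][c:5]1=[O:1]` and at `C[N:4]1N[CH:6]1[CH:7]=[C:5]=[O:1]`, and I begin where the forecaster began. The forecaster thought that a delocalised five-membered ring was being torn apart. On the product side I see a three-membered ring made of N4, the neighbouring nitrogen that carries a hydrogen, and C6. A chain of C7, C5 and O1 hangs off C6. I write the labelled reaction down to keep the atoms straight: `C[n:4]1[nH][cH:6][cH:7][c:5]1=[O:1]>>C[N:4]1N[CH:6]1[CH:7]=[C:5]=[O:1]`.

What must change? N4-C5 breaks. N4-C6 forms. N4 leaves the carbonyl carbon and attaches itself to the carbon across the ring. C6-C7 drops to a single bond. C5-C7 rises to a double bond. O1 stays on C5 throughout.

Now the forecaster's chain of thought. The forecaster reasoned that none of the groups present would ease the step. The methyl group on N4 was expected to do little for the bridging nitrogen. The forecaster argued that the conjugation between N4 and the carbonyl group would be destroyed. It reasoned that the reactant would give up its delocalisation, and that the product would pay for its small ring. The forecaster concluded that the step should cost a great deal of energy. It reasoned that such a step should have its transition state close to the product. The new bond should then be close to a stretched single bond, and the old bond should be stretched somewhat beyond it. For the barrier, the forecaster judged that the step should rank among the hardest thermal rearrangements of a single molecule.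

I commit to that as the expectation and move on to the calculation.

The geometry comes before anything else. I start with the bond that closes the small ring. The optimised saddle point has an N4-C6 distance of 1.70 Å at the transition state, and the path ends with an N4-C6 distance of 1.43 Å at the product end of the path. On that distance: the blind forecast of 1.95 Å for N4-C6 at the transition state was 0.25 Å too long.

Next the bond that opens the old ring. The path starts with an N4-C5 distance of 1.41 Å at the reactant end of the path, and at the saddle point I find an N4-C5 distance of 1.62 Å at the transition state. The forecast of 2.05 Å for N4-C5 was 0.43 Å too long.

How far have the two bonds come? I need a convention here: by bond order is meant the Wiberg bond order in the IAO basis, by charge the IAO charge, at B3LYP-D3(BJ)/def2-SVP. In these terms, N4-C6 has made 54% of its change in bond order at the transition state. For the other bond, N4-C5 has made 35% of its change in bond order. Averaging is done for me: on average the two forming and breaking bonds stand at 45% of their change in bond order. As for where the saddle point lies on the path, the blind forecast that the transition state would be late does not hold: this is a central transition state.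

I also ask about the course of the path. Here the path runs in one stage.

The chain deserves a glance too. The saddle point shows a bond order of 1.23 for C6-C7 at the transition state, a bond order of 1.31 for C5-C7 and a bond order of 1.79 for C5-O1.

Now the energies. One convention fixes them: energies are given in electronic energy at ωB97M-V/def2-TZVP//B3LYP-D3(BJ)/def2-SVP in the gas phase, unless something else is named, and a barrier is counted from the minimum at the reactant end of the path. What does the product cost? The two ends of the path are separated by a reaction energy of 51.0 kcal/mol in electronic energy between the minima at the two ends of the path at ωB97M-V/def2-TZVP//B3LYP-D3(BJ)/def2-SVP in the gas phase.

And how high is the saddle point? I check two other functionals on the same geometries. One gives a barrier in electronic energy above the minimum at the reactant end of the path at B3LYP-D3(BJ)/def2-SVP in the gas phase that comes to 94.5 kcal/mol. Another gives a barrier in electronic energy above the minimum at the reactant end of the path at M06-2X/def2-TZVP//B3LYP-D3(BJ)/def2-SVP in the gas phase that comes to 91.5 kcal/mol. The reference value is a barrier in electronic energy above the minimum at the reactant end of the path at ωB97M-V/def2-TZVP//B3LYP-D3(BJ)/def2-SVP in the gas phase that comes to 90.6 kcal/mol. Against that number, the blind forecast of 62.0 kcal/mol for the barrier in electronic energy above the minimum at the reactant end of the path at ωB97M-V/def2-TZVP//B3LYP-D3(BJ)/def2-SVP in the gas phase was 28.6 kcal/mol too low.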